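B: What does this step cost, and how close do the reacting carbons stand at its transition state: `[CH2:7]=[CH:1]COc1[c:6]c(c(O[C@@H]2O[C@H](COC(=O)c3ccccc3)[C@@H](O)[C@H](O)[C@H]2O)cc1)C=O>>[C@H]1([C@@H](O)[C@@H]([C@H](O[C@H]1Oc1ccc2OC[C@@H:1]([c:6]2c1C=O)[CH2:7])COC(=O)c1ccccc1)O)O`?

A: Read the drawing. On the left, C6 is the radical carbon of the benzene ring, and C1 and C7 are the double-bonded carbons of the allyl group, with C7 the terminal one. C1-C6 forms. C7-C1 becomes a single bond.

B: Name the step.

A: As drawn, the step is a closure of a five-membered ring by an aryl radical onto an allyl group.

B: What stands next to C6?

A: One neighbouring ring carbon carries the formyl group, and the other carries the ether oxygen of the allyl group. The sugar, with its benzoate ester, is bonded through oxygen to the ring carbon beyond the formyl-bearing one.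

B: What ring does the product contain?

A: A new one of five members: two benzene carbons, the ether oxygen, a methylene and a methine. A methylene radical hangs off that methine.

B: What length does the double bond have on the left?

A: The reactant has C7-C1 of length 1.33 Å at the start of the path.

B: And the transition state?

A: It shows C1-C6 measuring 2.35 Å at the transition state and a C7-C1 distance of 1.34 Å at the transition state.

B: And the product?

A: It has C1-C6 at 1.52 Å at the product end with a C7-C1 length of 1.49 Å at the product end of the path.

B: Now the cost. How high is it?

A: For this step, values are gas-phase free energy (low modes after Grimme, at 298 K and 1 atm), counted from the minimum on the reactant side. The source of both energies and geometries is OrbMol v2 (a neural network potential). The ring closure meets a barrier that comes to 2.2 kcal/mol. The path was followed from one starting conformer.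

B: Where does the step finish?

A: It comes out with a -33.5 kcal/mol reaction energy between the minima at either end. The potential mimics ωB97M-V/def2-TZVPD.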